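How high is the barrier for turning this isocyanide into its nitrile, and how much does that figure shift from one surrounding to another?

Take the step as drawn: `CC(C)Oc1ccc[c:8]([N+:2]#[C-:3])c1>>CC(C)Oc1ccc[c:8]([C:3]#[N:2])c1`. On the left, the ring carbon C8 carries the isocyano group through its nitrogen, N2, and the terminal carbon of that group, C3, carries no other atom. The two ring positions beside C8 each hold a hydrogen, so no substituent stands right next to the reacting atoms. The one other substituent on the six-membered ring is the isopropoxy group. Its oxygen is attached to the ring carbon meta to C8, with a single ring carbon between them. That group appears unchanged on the right, and so do the four ring hydrogens.

Now go through the two sides atom by atom. In the reactant N2 carries a formal positive charge, C3 carries a formal negative charge, and a triple bond joins them. In the product both formal charges are gone: C3 is the carbon of a cyano group and N2 is its terminal nitrogen. The triple bond between these two atoms is drawn on both sides, so that connection stays in place. What differs is the atom that holds on to the ring. C8 is bonded to N2 on the left and to C3 on the right. The group has swapped ends at the ring: the same two atoms, the same ring carbon, the other atom attached. Every other connection in the molecule stays as it is. There is one molecule on each side, with no partner to bring in, and reactant and product are isomers. So the whole step comes down to one ring carbon exchanging one neighbour for another. The next question is how high the barrier of that exchange is.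

No structure was relaxed in a solvent: each number there rests on single points at the gas-phase geometries and is set against the gas phase; energies are electronic, at B3LYP-D3(BJ)/def2-SVP, the barrier counted from the minimum at the reactant end of the path; 0.5 kcal/mol or less counts as about the same. The calculation finds a barrier of 42.1 kcal/mol in the gas phase for this exchange at C8. The conductor-like model raises the barrier by 0.2 kcal/mol in acetonitrile and raises it by 0.1 kcal/mol in toluene: both count as about the same as in the gas phase. SMD lowers the barrier by 0.6 kcal/mol in acetonitrile and lowers it by 0.3 kcal/mol in toluene: the second counts as about the same as in the gas phase. Between the conductor-like model and SMD the barrier differs most for acetonitrile: by 0.8 kcal/mol, SMD's being the lower. The charges are IAO charges. The labelled atoms are C8, the ring carbon that bears the group, and N2 and C3, the nitrogen and the carbon of that group; at them the C8-N2 bond breaks and the C8-C3 bond forms. The labelled atoms bear about as much charge, whatever its sign, at the transition state as at the reactant end of the path. Take 100 steps computed alike whose labelled atoms bear about as much charge, signs aside, at the transition state: acetonitrile in the conductor-like model lowers the barrier in 51 of them, leaves it about the same in 33 and raises it in 16; this step is among the 33 with about the same barrier; in SMD acetonitrile lowers this step's barrier.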